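Start with what hangs on the reacting carbons. In the diene `[CH2:3]=[CH:4][C:1](=[CH2:5])OC(C)=O` the acetoxy group sits on C1, an inner carbon of the four-carbon chain; C5 and C3 are its two methylene ends, and C4 carries only a hydrogen. In the partner `[CH2:8]=[C:7](Cl)C=O` the carbon C7 bears both the chlorine and the aldehyde group, while C8 is a plain methylene end. The bond C3-C8 forms and the bond C5-C7 forms, which closes a six-membered ring. C3-C4 drops to a single bond, C1-C5 drops to a single bond, C8-C7 drops to a single bond, and C4-C1 rises to a double bond. The product `CC(=O)O[C:1]1=[CH:4][CH2:3][CH2:8][C@@:7](Cl)(C=O)[CH2:5]1` keeps the acetoxy group on a ring double bond and has a ring carbon, C7, with four non-hydrogen neighbours. The saddle point treated is the exo one, with the aldehyde carbonyl s-cis to the C8-C7 double bond and the reacting atoms in a ring of six.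

The forecaster reasoned that the acetoxy group pushes electron density toward the diene ends. It reasoned that the aldehyde pulls density out of the alkene, so that the pairing should keep the climb down. The forecaster thought that trading two pi bonds for two sigma bonds in a new ring should release a lot of energy.

Before any number, the convention: energies are given in electronic energy at ωB97M-V/def2-TZVP//B3LYP-D3(BJ)/def2-SVP in the gas phase, unless something else is named, and a barrier is counted from the separated molecules. For this saddle point the calculation returns a barrier in electronic energy above the separated molecules at ωB97M-V/def2-TZVP//B3LYP-D3(BJ)/def2-SVP in the gas phase that comes to 16.6 kcal/mol. On the height of the climb, the blind forecast of 18.0 kcal/mol for the barrier in electronic energy above the separated molecules at ωB97M-V/def2-TZVP//B3LYP-D3(BJ)/def2-SVP in the gas phase lies 1.4 kcal/mol over the calculated value and counts as a hit. The blind forecast of -40.0 kcal/mol for the reaction energy in electronic energy between the separate, relaxed molecules of the two sides at ωB97M-V/def2-TZVP//B3LYP-D3(BJ)/def2-SVP in the gas phase lies 11.4 kcal/mol over the calculated value.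

The same saddle point can be quoted in other kinds of energy. With vibrations counted at their ground level, going from electronic energy to electronic energy with zero-point energy at B3LYP-D3(BJ)/def2-SVP in the gas phase raises the barrier, counted from the separated molecules, by 1.6 kcal/mol. One step on, going from electronic energy to enthalpy at B3LYP-D3(BJ)/def2-SVP in the gas phase moves the barrier, counted from the separated molecules, by 0.9 kcal/mol, which counts as about the same. The next change of kind is the one to watch: going from electronic energy to free energy (harmonic, 1 atm) at B3LYP-D3(BJ)/def2-SVP in the gas phase raises the barrier, counted from the separated molecules, by 15.3 kcal/mol. With the soft vibrations handled differently, going from electronic energy to free energy (low modes after Grimme, 1 atm) at B3LYP-D3(BJ)/def2-SVP in the gas phase raises the barrier, counted from the separated molecules, by 15.9 kcal/mol. A standard state is the agreed concentration or pressure at which every species is taken, and for dissolved species the usual choice is one mole per litre. Quoted that way, the harmonic treatment leaves a barrier in free energy (harmonic, 1 M) above the separated molecules at ωB97M-V/def2-TZVP//B3LYP-D3(BJ)/def2-SVP in the gas phase that comes to 30.1 kcal/mol.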